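I take the drawing as it stands: `c12c([n:9]cc(C)c1)c(N[C@H](C)CCCN)cc(c2)OC.[CH3:5][Br:1]>>O(C)c1cc2cc(C)c[n+:9](c2c(N[C@@H](CCCN)C)c1)[CH3:5].[Br-:1]`. N9 is a ring nitrogen with two ring carbons beside it and no hydrogen on it. One of those neighbours is a ring carbon bearing one hydrogen. The other is a ring-fusion carbon. The carbon next to that fusion carbon carries a secondary amine nitrogen, and the carbon chain on that nitrogen ends in a primary amine. The substrate has two fused six-membered rings, with a methoxy group on one and a methyl group on the other. C5 is a methyl carbon: three hydrogens and Br1 are its only neighbours.

As drawn, the step is a substitution of halide by the ring nitrogen of a pyridine-type heteroarene.

I fix the bond changes now. Two bonds change. N9-C5 forms. C5-Br1 breaks. In the product N9 bears a formal positive charge, and Br1 is a bromide anion.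

That leaves me with open questions. How long are these two bonds at the transition state? Do N9, C5 and Br1 stand in a line there? Which partner gives electrons? How high is the barrier? I take them one at a time.

The lengths come next. The bromomethane has C5-Br1 at 1.95 Å at the path's reactant end. The saddle point shows N9-C5 at 1.96 Å and C5-Br1 at 2.49 Å at the saddle point. The methylated ring nitrogen has N9-C5 at 1.49 Å at the end of the path.

Now the line through the three atoms. The optimised structure has an angle N9-C5-Br1 of 176° in the transition state.

Lengths alone leave me short of a measure of bonding, so I turn to bond orders. For these, GFN2-xTB gave both the charges and the Wiberg bond orders. What do the two bonds look like at the transition state? I read N9-C5 with a bond order of 0.40 at the saddle point and C5-Br1 with a bond order of 0.52.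

Next, the electrons. Which way does charge go between the partners? In the calculation, the substrate has given up charge at the transition state, and the bromomethane has taken up charge at the transition state.

That leaves the energy, the last open question. Both energies and geometries are those of OrbMol v2, which is a neural network potential. For the height of the step, values are gas-phase free energy (low modes after Grimme, at 298 K and 1 atm), counted from the partners' complex, where nothing else is named. How high is it? The calculation gives the step a barrier of 33.9 kcal/mol. The path was traced from one initial conformer. The potential was fitted to ωB97M-V/def2-TZVPD.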